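Which groups sit on the reacting atoms of `c1cc(/[N:5]=[CH:8]/[CH:6]=[CH:3]\[CH3:9])ccn1>>c1cc([NH:5]/[CH:8]=[CH:6]\[CH:3]=[CH2:9])ccn1`? N5 bears a pyridine ring, joined through the ring carbon opposite the ring nitrogen, and is double-bonded to C8. C9 is a methyl carbon attached to C3, and it bears H9 and two further hydrogens. Between N5 and C9 the chain runs through C8, C6 and C3, and each of these three carbons carries one hydrogen.

The step drawn here, read from left to right, is a [1,5] sigmatropic shift of hydrogen from a methyl group, cis to the imine carbon and facing the lone pair of nitrogen, to the nitrogen of a 1-azadiene, giving a dienamine.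

Which bonds does the hydrogen itself change? The reactant is `[CH3:9]/[CH:3]=[CH:6]\[CH:8]=[N:5]\c1ccncc1`, and H9 is the atom that moves. The H9-C9 bond breaks. The H9-N5 bond forms.

What happens to the chain between those two atoms? C8-N5 drops to a single bond. C3-C6 drops to a single bond. C6-C8 rises to a double bond. C9-C3 rises to a double bond.

What is new in the product? In `[CH2:9]=[CH:3]/[CH:6]=[CH:8]\[NH:5]c1ccncc1`, N5 bears the former H9 along with the pyridine ring and C8, and C9 is a methylene end.

Counted from the reactant at its lowest located minimum: electronic energies, gas phase, geometries from B3LYP-D3(BJ)/def2-SVP throughout. Between M06-2X/def2-TZVP and ωB97M-V/def2-TZVP this step's barrier moves by +1.0 kcal/mol: from 27.2 kcal/mol to 28.2 kcal/mol. Over 193 steps of the class, computed alike, that change has a median of +0.5 kcal/mol; its middle eight tenths run from +0.2 kcal/mol to +0.8 kcal/mol: this step lies over the upper end of that span. For a next step computed alike expect the barrier at ωB97M-V/def2-TZVP within 0.3 kcal/mol of its barrier at M06-2X/def2-TZVP plus the class's median: among the steps counted the allowance covered eight of ten or more. This step's own two misses: 1.0 kcal/mol with nothing added, 0.5 kcal/mol with the median added (27.7 kcal/mol against 28.2 kcal/mol); the second is outside the allowance. This step belongs to the 193 steps counted.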